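Let us put the two structures side by side, `[H]/[O+:5]=[C-:2]\[CH2:9]C(N)O` on the left and `NC(O)/[CH:9]=[CH:2]/[OH:5]` on the right. The forecaster thought at once of a hydrogen shift between neighbouring carbons in a carbene that bears a hydroxy group. As drawn, C2 has only two partners, the oxygen O5 and the methylene carbon C9. The hydrogen H9 sits on C9 at the start and on C2 at the end. That means C9-H9 breaks and C2-H9 forms, and the three atoms C2, C9 and H9 make up the ring of reacting atoms at the transition state.

Now the reasoning on the barrier. The forecaster reasoned that the lone pair on O5 feeds the empty orbital on C2 and stabilises the carbene. It reasoned that a carbene stabilised this way should be less eager to accept the migrating hydrogen, so the barrier should exceed that of a plain alkyl carbene. The forecaster thought the group on C9 would weaken the breaking bond slightly, and that the developing double bond would pick up some conjugation.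

On geometry, the forecaster argued that turning a carbene into a closed-shell alkene should release much energy, so the saddle point should come before the midpoint. It expected H9 to bridge the two carbons with the breaking bond stretched moderately, and it expected the forming bond to be the longer of the two.

We go to the geometry. At the start the optimised structure has a C9-H9 distance of 1.11 Å at the reactant end of the path. At the saddle point we find a C9-H9 distance of 1.36 Å at the transition state. For this breaking bond, the forecast of 1.32 Å for C9-H9 was 0.04 Å too short, which counts as a hit. On the other side of the bridge the calculation puts a C2-H9 distance of 1.30 Å, on the way to a C2-H9 distance of 1.09 Å at the product end of the path. The blind forecast of 1.40 Å for C2-H9 at the transition state was 0.10 Å too long, which counts as a hit. But the guess that the forming bond would be the longer of the two does not hold: at the saddle point it is the shorter.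

Next we ask how high the saddle point lies. A word on conventions: energies are given in electronic energy at ωB97M-V/def2-TZVP//B3LYP-D3(BJ)/def2-SVP in the gas phase, unless something else is named, and a barrier is counted from the minimum at the reactant end of the path. What comes out of the calculation is a 24.7 kcal/mol barrier in electronic energy above the minimum at the reactant end of the path at ωB97M-V/def2-TZVP//B3LYP-D3(BJ)/def2-SVP in the gas phase. As to that height, the blind forecast of 22.0 kcal/mol for the barrier in electronic energy above the minimum at the reactant end of the path at ωB97M-V/def2-TZVP//B3LYP-D3(BJ)/def2-SVP in the gas phase was 2.7 kcal/mol too low. The way down to the enol comes with a reaction energy of -41.1 kcal/mol in electronic energy between the minima at the two ends of the path at ωB97M-V/def2-TZVP//B3LYP-D3(BJ)/def2-SVP in the gas phase.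

What remains is where on the path the saddle point stands. Before we read any bond orders, by bond order is meant the Wiberg bond order in the IAO basis, by charge the IAO charge, at B3LYP-D3(BJ)/def2-SVP. For the two bonds to H9, C2-H9 has covered 51% of the way to its product bond order at the transition state, and C9-H9 has covered 54% of the way to its product bond order. The carbon skeleton shows a bond order of 1.47 for C2-C9, and next to it a bond order of 1.20 for C2-O5. In the computed bond orders, on average the two forming and breaking bonds stand at 53% of their change in bond order. On the position, then, the blind forecast that the transition state would be early does not hold: the saddle point is central.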